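For the step `C[CH:3]=[O:8].N=[C:9]=[NH:2]>>[H]/N=[C:9]1\[O:8][CH:3](C)[NH:2]1`, which bonds change, what barrier does the calculation give at each of two levels of theory, and what allowance belongs to a next step of the same class? A class here gathers steps in which the same bonds change; in this step a carbon-nitrogen bond forms, a carbon-oxygen bond forms, a carbon-nitrogen double bond becomes a single bond and a carbon-oxygen double bond becomes a single bond; its fellow members are steps that start from two molecules, from a public data set, recomputed here. The class takes in which changing bonds share an atom and leaves out all else in a structure; in size the members go up to 9 non-hydrogen atoms.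

C3-N2 and O8-C9 are the two bonds to be made; in the same step C3-O8 drops to a single bond and N2-C9 drops to a single bond. One molecule is acetaldehyde: C3 is its carbonyl carbon, bearing a methyl group and one hydrogen, and O8 is its carbonyl oxygen. The other is the parent carbodiimide: C9 is its central carbon, double-bonded to N2 on one side and to the unlabelled nitrogen on the other, and each nitrogen bears one hydrogen. The product holds a new four-membered ring of C3, N2, C9 and O8. C3 is now a saturated carbon bearing both ring heteroatoms beside its methyl group and hydrogen, N2 is a ring nitrogen with its hydrogen, O8 is a ring oxygen between C3 and C9, and C9 bears an imine nitrogen outside the ring.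

Both barriers are electronic energies in the gas phase, counted from the separated molecules, on geometries from B3LYP-D3(BJ)/def2-SVP. This step's barrier is 31.1 kcal/mol at B3LYP-D3(BJ)/def2-SVP and 33.0 kcal/mol at ωB97M-V/def2-TZVP: it moves by +1.9 kcal/mol. Over 88 steps of the class, computed alike, that change has a median of +1.0 kcal/mol; its middle eight tenths run from -0.4 kcal/mol to +2.4 kcal/mol: this step lies inside that span. The class's median move, +1.0 kcal/mol, is smaller than the allowance, so it is the allowance that counts; for a next step computed alike expect the barrier at ωB97M-V/def2-TZVP within 1.4 kcal/mol of its barrier at B3LYP-D3(BJ)/def2-SVP plus the class's median: it held in eight of ten or more of these steps. For this step the sum of 31.1 kcal/mol and the median is 32.1 kcal/mol; the barrier at ωB97M-V/def2-TZVP is 33.0 kcal/mol, 0.9 kcal/mol away, within the allowance; without the median the distance is 1.9 kcal/mol. This step belongs to the 88 steps counted.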